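`C1COC([CH:5]=[O+:8][BH3-:7])O1`

A five-membered ring of three carbons and two oxygen atoms sits on C5 in the reactant `C1COC([CH:5]=[O+:8][BH3-:7])O1`, attached through the ring carbon that bears both ring oxygens, and C5 also carries one hydrogen. The product is `C1COC([CH2:5][O:8][BH2:7])O1`. The step drawn here, read from left to right, is a hydride shift from boron to carbon in the Lewis adduct of a borane and a carbonyl compound. In the reactant, O8 is doubly bonded to C5 and singly bonded to B7, with a formal positive charge on O8 and a formal negative charge on B7. B7 carries three hydrogens, H7 among them. The B7-H7 bond breaks and the new H7-C5 bond forms. C5-O8 drops to a single bond. In the product, C5 carries two hydrogens, the former H7 being one of them, and O8 links C5 to B7, which holds two hydrogens and no formal charge. Every structure stays as optimised in the gas phase; a solvent model changes the energy alone; each barrier stands above the reactant at its lowest located minimum; the level is B3LYP-D3(BJ)/def2-SVP throughout, and the kind of energy is electronic. For this step the calculation gives a barrier of 15.2 kcal/mol in the gas phase and of 18.3 kcal/mol in a conductor-like polarizable continuum model of acetonitrile: the change of medium shifts the barrier by +3.1 kcal/mol. Among the steps counted for the class, 257 in all, a median shift of +2.8 kcal/mol is found, and a span of +2.0 kcal/mol to +3.4 kcal/mol for eight of ten; this step, itself counted, lies within that span. Turning to a further step of this class, to get the barrier in the conductor-like model of acetonitrile, add 2.8 kcal/mol to the one in the gas phase, the margin being 0.8 kcal/mol (so far does the span reach from its median); the margin is on the shift alone, not on how true the continuum model is. Taking this step as the case, 15.2 kcal/mol plus 2.8 kcal/mol is 18.0 kcal/mol; the calculation in the conductor-like model of acetonitrile gives 18.3 kcal/mol; the two lie 0.3 kcal/mol apart, inside the margin; had nothing been added, 3.1 kcal/mol would lie between the two.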